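Read the drawing: `CC(=O)OC[CH:4]=[C:7](C)C.FC(F)(F)[C:8](=[O:9])[O:2][OH:5]>>CC(=O)OC[C@@H:4]1[C:7](C)(C)[O:5]1.FC(F)(F)[C:8]([OH:9])=[O:2]`. C4 carries one hydrogen and the methylene arm that leads to the ester group; C7 carries two methyl groups. On the peracid, O5 is the terminal oxygen and bears H5, O2 links O5 to C8, and O9 is the carbonyl oxygen on C8. The trifluoromethyl group sits on C8 in this member, and the methyl member has a methyl group at that spot: `C[C:8](=[O:9])[O:2][OH:5]`. C8 forms and breaks no bond as drawn, but it stands next to O2 and O9, and both of those are reacting atoms. As drawn, C4-O5 and C7-O5 form, O5-O2 and O5-H5 break, and H5-O9 forms, giving `CC(=O)OC[C@H]1OC1(C)C` and `O=C(O)C(F)(F)F`.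

The forecaster pictured electron density flowing from the alkene into the antibonding orbital of the oxygen-oxygen bond. The forecaster argued that the trifluoromethyl group would pull density from the peracid and weaken that bond. The methyl group was thought to be a weak donor. The forecaster expected the trifluoromethyl member to have the lower barrier and guessed a value for the gap between the two.

Here the level is ωB97M-V/def2-TZVP//B3LYP-D3(BJ)/def2-SVP in the gas phase, energies are told in electronic energy and a barrier is measured from the separated molecules, save where something else is named. The blind forecast that the trifluoromethyl member would have the lower barrier holds: the barrier in electronic energy above the separated molecules at ωB97M-V/def2-TZVP//B3LYP-D3(BJ)/def2-SVP in the gas phase for the trifluoromethyl member, 13.5 kcal/mol, is lower than that for the methyl member, 20.1 kcal/mol. Now the size of the gap. The blind forecast of 5.0 kcal/mol for the gap by which the trifluoromethyl member would lie below the other, both barriers taken in electronic energy above the separated molecules at ωB97M-V/def2-TZVP//B3LYP-D3(BJ)/def2-SVP in the gas phase, came out 1.6 kcal/mol too small, which counts as a hit. Written as one difference, the barrier in electronic energy above the separated molecules at ωB97M-V/def2-TZVP//B3LYP-D3(BJ)/def2-SVP in the gas phase of the methyl member lies 6.6 kcal/mol above that of the trifluoromethyl member.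

On to the two transition states. By bond order is meant the Wiberg bond order in the IAO basis, by charge the IAO charge, at B3LYP-D3(BJ)/def2-SVP. The transition state is early in both members.

Start with O5-O2, the breaking bond on O2, next to C8. In the optimised structures, O5-O2 at the transition state of the trifluoromethyl member, 1.77 Å, is shorter than that bond at the transition state of the methyl member, 1.83 Å. Within each member, O5-O2 is further along than H5-O9 at the transition state of the trifluoromethyl member, and at the transition state of the methyl member, H5-O9 is less advanced than O5-O2.

Then H5-O9, the forming bond on O9. H5-O9 at the transition state of the methyl member, 1.63 Å, is shorter than that bond at the transition state of the trifluoromethyl member, 1.79 Å. On that same oxygen, the charge on O9 at the transition state of the trifluoromethyl member, -0.46 e, is more positive than that at the transition state of the methyl member, -0.51 e.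

Now the two forming bonds at the alkene carbons. C4-O5 at the transition state of the methyl member, 2.10 Å, is shorter than that bond at the transition state of the trifluoromethyl member, 2.19 Å, and C7-O5 at the transition state of the methyl member, 2.12 Å, is shorter than that bond at the transition state of the trifluoromethyl member, 2.19 Å. Each member's pair, one at a time: C4-O5 at the transition state of the trifluoromethyl member, 2.19 Å, and C7-O5, 2.19 Å, are about the same, and C4-O5 at the transition state of the methyl member, 2.10 Å, and C7-O5, 2.12 Å, are about the same. Set against O5-H5, at the transition state of the trifluoromethyl member, C4-O5 is further along than O5-H5, and at the transition state of the methyl member, C4-O5 is further along than O5-H5.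

The two members are about the same in the O5-H5 distance, the charge on C4, the charge on C7, the charge on O5 and the charge on H5, all at the transition state.

For the finished step, the calculation has that the reaction energy in electronic energy between the separate, relaxed molecules of the two sides at ωB97M-V/def2-TZVP//B3LYP-D3(BJ)/def2-SVP in the gas phase for the methyl member, -51.7 kcal/mol, is higher than that for the trifluoromethyl member, -55.0 kcal/mol. At the geometry's functional, the barrier in electronic energy above the separated molecules at B3LYP-D3(BJ)/def2-SVP in the gas phase for the methyl member, 7.6 kcal/mol, is higher than that for the trifluoromethyl member, 1.5 kcal/mol.

Back to O2, the atom that stays on C8. The charge on O2 at the transition state of the methyl member, -0.35 e, is more negative than that at the transition state of the trifluoromethyl member, -0.30 e. Does the barrier go along with the charge on O2?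

In this pair the lower barrier in electronic energy above the separated molecules at ωB97M-V/def2-TZVP//B3LYP-D3(BJ)/def2-SVP in the gas phase goes with the less negative charge on O2 at the transition state.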